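How far did a forecast made from the structures alone get with the shift of `[CH2:2]=[C:8]([CH2:6][O:7][C:3]#[N:1])OC` to `C=C(CN=C=O)OC`?

Let us begin with what the forecaster could see, and what it could not. The forecaster could see the structures, the bonds that change, the level and the medium; it could see no number from the calculation.

Read the starting molecule with me. C8 carries the methoxy group and shares a double bond with C2. C8 is also joined to C6, and C6 is joined to O7, which bears the cyano group C3-N1. In the product, N1-C2 is a new bond and O7-C6 is lost. C3-O7 rises to a double bond, C6-C8 rises to a double bond, and C8-C2 drops to a single bond. N1-C3 goes from a triple to a double bond. The reacting atoms N1, C3, O7, C6, C8 and C2 form a ring of six atoms at the transition state.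

The forecaster reasoned that the isocyanate should be much more stable than the cyanate. It reasoned that a strongly exothermic step should have a transition state resembling the reactant, so the saddle point was expected to be early. The breaking bond O7-C6 should then be stretched only in part, and the forming bond N1-C2 should still be long. The forecaster argued that the methoxy group on C8 should stabilise the partial positive charge on the allyl fragment, but this is probably mistaken, since a group on the middle carbon of an allyl unit cannot share that charge by resonance. It thought rearrangements of this kind easy to begin with, and it expected the methoxy group to lower the barrier further.

Now for the calculation. The level is B3LYP-D3(BJ)/def2-SVP in the gas phase and the energies are given in electronic energy, unless something else is named; a barrier is counted from the minimum at the reactant end of the path.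

Start with the height of the climb. For this shift the calculation gives a barrier in electronic energy above the minimum at the reactant end of the path at B3LYP-D3(BJ)/def2-SVP in the gas phase that comes to 19.0 kcal/mol. The blind forecast of 19.0 kcal/mol for the barrier in electronic energy above the minimum at the reactant end of the path at B3LYP-D3(BJ)/def2-SVP in the gas phase was exactly right, which counts as a hit. The step as a whole carries a -27.5 kcal/mol reaction energy in electronic energy between the minima at the two ends of the path at B3LYP-D3(BJ)/def2-SVP in the gas phase.

Now to the geometry, beginning with the new bond. The computed structures give N1-C2 measuring 2.41 Å at the transition state and N1-C2 measuring 1.44 Å at the product end of the path. The blind forecast of 2.25 Å for N1-C2 at the transition state was 0.16 Å too short. On the side of the bond that breaks, the optimised structures have O7-C6 measuring 1.46 Å at the reactant end of the path and O7-C6 measuring 2.07 Å at the transition state. The forecast of 1.98 Å for O7-C6 was 0.09 Å too short, which counts as a hit.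

How far has each bond come at the saddle point? For that question we turn to bond orders. By bond order is meant the Wiberg bond order in the IAO basis, by charge the IAO charge. N1-C2 has made 19% of its change in bond order at the transition state, while O7-C6 has made 62% of its change in bond order. The two forming and breaking bonds have made 41% of their change in bond order on average. In raw values, the new bond and the breaking bond show a bond order of 0.19 for N1-C2 and a bond order of 0.33 for O7-C6. Around the rest of the ring, the two new double bonds show a bond order of 1.54 for C3-O7 and a bond order of 1.34 for C6-C8. The triple bond of the cyano group and the old double bond of the alkene show a bond order of 2.36 for N1-C3 and a bond order of 1.48 for C8-C2.

As for the sequence, along the path O7-C6 changes before N1-C2. The path runs in one stage, with a synchronicity of 0.48 at the transition state.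

And where on the path does the saddle point lie? The blind forecast that the transition state would be early does not hold: the saddle point is central.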